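`Cl[C:5]1=[C:9](c2ccoc2)[O:10][C:4](=[O:6])[C:2]1=[O:3]`

A chlorine atom on C5 and a furan ring on C9, bonded through a carbon that is not adjacent to the furan oxygen, are the substituents on the reacting ring in this step: `Cl[C:5]1=[C:9](c2ccoc2)[O:10][C:4](=[O:6])[C:2]1=[O:3]>>[O+:6]#[C-:4].Cl[C:5]([C:9](c1ccoc1)=[O:10])=[C:2]=[O:3]`.

As drawn, from left to right, this step is a loss of carbon monoxide from a furan-2,3-dione to an alpha-oxoketene.

The reactant holds a five-membered ring of C2, C4, C5, C9 and O10, with O10 as its one ring oxygen. Two carbonyl groups stand side by side in that ring: C2 carries O3, C4 carries O6, and C2 and C4 are directly bonded. C4 is also bonded to O10, which makes C4, O6 and O10 a cyclic ester group. C5 and C9 share the ring's carbon-carbon double bond. C5 lies between C2 and C9 and bears the chlorine atom, and C9 lies between C5 and O10 and bears the furan ring.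

Two bonds break, O10-C4 and C4-C2, and C4 is an end of each. No bond forms between atoms that were apart in the reactant. C4 and O6 end up as a separate molecule, carbon monoxide, where C4-O6 rises to a triple bond, with a formal negative charge on C4 and a formal positive charge on O6. The rest of the reactant is an open chain. O10-C9 rises to a double bond, and O10 is now a ketone oxygen on C9, which keeps the furan ring. C5-C9 drops to a single bond. C2-C5 rises to a double bond, and C2 now bears double bonds to both C5 and O3, while C5 keeps its chlorine atom.

In this class one molecule passes through the saddle point; level, geometries and harmonic frequencies: B3LYP-D3(BJ)/def2-SVP, gas phase; both barriers count from the reactant at its lowest located minimum. Added here is the change in zero-point energy, the energy that a molecule's vibrations keep even at absolute zero. A correction of -2.9 kcal/mol leads from 35.5 kcal/mol in electronic energy to 32.6 kcal/mol with zero-point energy. Four in five of 313 counted reactions of the class show a correction from -3.0 kcal/mol to -2.5 kcal/mol, median -2.8 kcal/mol. A margin of 0.3 kcal/mol around the electronic barrier less 2.8 kcal/mol took in at least four in five of these reactions: keep it for a further reaction. 35.5 kcal/mol less 2.8 kcal/mol leaves 32.7 kcal/mol; computed: 32.6 kcal/mol; the gap, 0.1 kcal/mol, lies inside the margin.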